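The question: in `[CH3:5][OH:8].C/[N:7]=[CH:1]/c1cccc(OC(F)(F)F)c1>>[CH2:5]=[O:8].C[NH:7][CH2:1]c1cccc(OC(F)(F)F)c1`, which bonds change, and how high is the barrier of the step? As drawn, the reacting carbon C5 of methanol, `[CH3:5][OH:8]`, bears three hydrogens, one of them H5, and is joined to O8, which bears H8 as its one hydrogen. In the imine `C/[N:7]=[CH:1]/c1cccc(OC(F)(F)F)c1`, N7 carries a methyl group, while C1 carries one hydrogen and a benzene ring, and that ring holds a trifluoromethoxy group in the meta position relative to C1. As drawn, from left to right, this step is an uncatalysed transfer of two hydrogens from an alcohol to an imine.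

Neither molecule carries a formal charge as drawn, and the four reacting heavy atoms are C5, O8, C1 and N7. Methanol loses one hydrogen from each of its two heavy atoms, and the imine gains one at each end of its double bond. H5-C5 breaks and H5-C1 forms, so H5 passes from the carbon of the alcohol to the carbon of the imine. O8-H8 breaks and H8-N7 forms, so H8 passes from oxygen to nitrogen. Two bonds to hydrogen break and two form in the same step. C5-O8 rises to a double bond and C1-N7 drops to a single bond. The methyl group on N7, the benzene ring on C1 and the trifluoromethoxy group stand outside these changes: none of their bonds is among those that alter. New on the right are formaldehyde, `C=O`, with its carbon-oxygen double bond, and the amine `C[NH:7][CH2:1]c1cccc(OC(F)(F)F)c1`, where C1 is now a methylene carbon and N7 bears a hydrogen beside its methyl group.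

Barriers from the separated molecules, in electronic energy, in the gas phase, on geometries optimised at B3LYP-D3(BJ)/def2-SVP. The barrier of this step: 21.4 kcal/mol at B3LYP-D3(BJ)/def2-SVP; 26.7 kcal/mol at B3LYP-D3(BJ)/def2-TZVP; the move, +5.3 kcal/mol. The 50 steps of its class computed alike show +5.7 kcal/mol in the median for that change, eight of ten between +5.0 kcal/mol and +6.8 kcal/mol: this step lies inside that span. Add the class's median to a barrier at B3LYP-D3(BJ)/def2-SVP: in eight of ten or more of these steps the sum lay within 1.1 kcal/mol of the barrier at B3LYP-D3(BJ)/def2-TZVP; on a next step of the class allow for as much. On this step itself 21.4 kcal/mol with the median added gives 27.1 kcal/mol, 0.4 kcal/mol from the 26.7 kcal/mol at B3LYP-D3(BJ)/def2-TZVP: within that allowance; without the median added the miss is 5.3 kcal/mol; this step is itself among the 50 steps counted.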